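Question: for the ring closure `C=C(/[C:6](C)=[CH:9]\N)[N:4](C)N>>C=C1[C-:6](C)[C@H:9](N)[N@+:4]1(C)N`, what would be forecast from the structures alone, and what does the calculation give for the barrier, the forming bond and the position of the transition state?

The forecaster pictured the step as an attack of the lone pair on N4 at C9 inside one molecule. It reasoned that the electron pair of the double bond would be pushed onto C6. The forecaster thought that closing so small a ring would be costly as the two ends approach. It reasoned that the separated charges of the product would find nothing to stabilise them without a solvent. The forecaster judged that the negative charge on C6 could spread only weakly into the neighbouring methylene double bond, but this is probably mistaken: the unit is an allyl anion, which normally carries substantial charge at both ends. In the forecaster's view the amino group on C9 would make that carbon a poor target for the attack, and the substituents on N4 would make its lone pair harder to reach. From these reasons the forecaster concluded that the product should lie high above the reactant. It expected a transition state close to the product in shape, with the new bond short and the charges largely apart, and it expected a high barrier.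

Now the structures as drawn. The reactant is `C=C(/[C:6](C)=[CH:9]\N)[N:4](C)N` and the product is `C=C1[C-:6](C)[C@H:9](N)[N@+:4]1(C)N`. N4-C9 forms, and a ring of four atoms closes. C6-C9 drops to a single bond. In the product N4 bears a formal positive charge and C6 a formal negative one. No bond breaks.

The geometry of the saddle point comes next. The calculation gives N4-C9 measuring 2.04 Å at the transition state. A word on terms: by bond order is meant the Wiberg bond order in the IAO basis, by charge the IAO charge, at B3LYP-D3(BJ)/def2-SVP on the data set's geometries. At the saddle point the calculation finds N4-C9 with a bond order of 0.40 at the transition state and C6-C9 with a bond order of 1.12. On how far the new bond has come: N4-C9 has made 52% of its change in bond order. The two atoms that join are described by C9 with a charge of 0.14 e and N4 with a charge of -0.04 e.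

The question of height remains. On the convention: what follows is electronic energy at B3LYP-D3/TZVP in the gas phase wherever nothing else is named, with each barrier counted from the reactant as the data set optimised it on its own. The saddle point and the energies, at B3LYP-D3/TZVP, come from the RGD1 data set, which assigned the saddle point to this reaction with a trained classifier and reports no path followed from it at a DFT level; ours, on the data set's geometries, are the bond orders and charges, at B3LYP-D3(BJ)/def2-SVP. For the forward direction the calculation gives a barrier of 54.0 kcal/mol in electronic energy at B3LYP-D3/TZVP in the gas phase (above the reactant as the data set optimised it on its own). Between the two sides it gives a 47.8 kcal/mol reaction energy in electronic energy at B3LYP-D3/TZVP in the gas phase (between the molecules of the two sides, each as the data set optimised it on its own). For the way back it gives a 6.3 kcal/mol reverse barrier in electronic energy at B3LYP-D3/TZVP in the gas phase (above the product as the data set optimised it on its own).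

The verdicts go item by item. On the length of the new bond: the blind forecast of 1.90 Å for N4-C9 at the transition state is 0.14 Å shorter than the calculated value and counts as a hit. On the position of the transition state: the blind forecast that the transition state would be late does not hold: this is a central transition state. On the barrier: the blind forecast of 42.0 kcal/mol for the barrier in electronic energy at B3LYP-D3/TZVP in the gas phase (above the reactant as the data set optimised it on its own) lies 12.0 kcal/mol under the calculated value.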